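The bonds that have to be broken in `Cl[C:8]1=[CH:4][C@H:9]2CC[C@@H:7]1[C:3]2=[O:6]>>[O+:6]#[C-:3].Cl[C:8]1=[CH:7]CC[CH:9]=[CH:4]1` are C9-C3 and C7-C3. As drawn, from left to right, this step is a cheletropic loss of carbon monoxide from a cyclic ketone to a diene.

The reactant `[O:6]=[C:3]1[C@H:7]2CC[C@@H:9]1[CH:4]=[C:8]2Cl` is a bridged bicyclic ketone. C9 and C7 are its two bridgehead carbons, and each carries one hydrogen. Three bridges join them: the carbonyl carbon C3 by itself, a pair of methylene groups, and the alkene pair C4 and C8. The methylene bridge and the alkene bridge, with C9 and C7, make up a six-membered ring, and C3 spans it. C4 is bonded to C9 and bears one hydrogen; C8 is bonded to C7 and bears the chlorine. C3 holds O6 by a double bond and has C9 and C7 as its only other neighbours. Both bridgeheads are stereocentres as drawn. The two methylene groups keep their bonds from reactant to product.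

C9-C3 breaks and C7-C3 breaks, which frees C3 and O6 as carbon monoxide, `[C-:3]#[O+:6]`. There the C3-O6 link is drawn as a triple bond, with a formal negative charge on C3 and a formal positive charge on O6. In the carbon skeleton left behind, C9-C4 rises to a double bond, C8-C7 rises to a double bond, and C4-C8 drops to a single bond. That gives `Cl[C:8]1=[CH:7]CC[CH:9]=[CH:4]1`, a six-membered ring with no bridge across it, whose two double bonds are conjugated through C4-C8. The chlorine remains on C8. C7 and C9 are now alkene carbons with one hydrogen each, and neither is a stereocentre.

Gas phase, electronic energies, barriers from the reactant at its lowest located minimum; the geometries come from B3LYP-D3(BJ)/def2-SVP. The barrier of this step: 34.2 kcal/mol at M06-2X/def2-TZVP; 36.8 kcal/mol at ωB97M-V/def2-TZVP; the move, +2.6 kcal/mol. In its class, 378 steps computed alike, the same change comes to +2.4 kcal/mol in the median and to between +2.0 kcal/mol and +2.7 kcal/mol in eight of ten: this step lies inside that span. What to allow for on a next step of this class computed alike: 0.4 kcal/mol around the barrier at M06-2X/def2-TZVP with the class's median added, as in eight of ten or more of these steps. For this step too the sum came within the allowance: 36.6 kcal/mol, 0.2 kcal/mol from its barrier at ωB97M-V/def2-TZVP.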